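What sits on the reacting atoms? In the alcohol `FC(F)[CH2:5][OH:8]`, C5 bears a difluoromethyl group, the oxygen O8 and the hydrogen H5, and O8 bears H8. In the ketone `FC(F)(F)[C:9](C1OCCO1)=[O:2]`, the carbonyl carbon C9 bears a trifluoromethyl group and a dioxolane ring, and it is doubly bonded to O2.

Which bonds have to change? The whole step, with its labels, is `FC(F)[CH2:5][OH:8].FC(F)(F)[C:9](C1OCCO1)=[O:2]>>FC(F)[CH:5]=[O:8].FC(F)(F)[C@@H:9](C1OCCO1)[OH:2]`. H5-C5 breaks, H5-C9 forms, O8-H8 breaks and H8-O2 forms. C5-O8 rises to a double bond and C9-O2 drops to a single bond. The step drawn here, read from left to right, is an uncatalysed transfer of two hydrogens from an alcohol to a carbonyl group.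

What should these groups do? The forecaster reasoned that the trifluoromethyl and dioxolanyl groups pull density away from C9 and make that carbon eager to accept a hydride. It reasoned that turning the ketone into a carbinol should release energy. The difluoromethyl group beside C5 was thought to hinder the hydride's departure and to destabilize the aldehyde. The forecaster judged the acceptor to be activated beyond the deactivation of the donor. It expected the reaction to run downhill. Moving a hydride between two carbons while a proton moves between two oxygens should be costly with no catalyst present. The forecaster expected the activation of C9 to lower that cost and the poor donor to raise it again.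

How high is the saddle point? Unless the sentence names something else, read every energy as electronic energy at ωB97M-V/def2-TZVP on geometries from B3LYP-D3(BJ)/def2-SVP in the gas phase and every barrier as measured from the separated molecules. The calculation finds a 29.2 kcal/mol barrier in electronic energy above the separated molecules at ωB97M-V/def2-TZVP//B3LYP-D3(BJ)/def2-SVP in the gas phase. The blind forecast of 32.0 kcal/mol for the barrier in electronic energy above the separated molecules at ωB97M-V/def2-TZVP//B3LYP-D3(BJ)/def2-SVP in the gas phase proved 2.8 kcal/mol too high.

What do the other kinds of energy make of it? Zero-point energy is the vibrational energy that a molecule keeps even in its lowest state. Including it, the calculation arrives at a 25.9 kcal/mol barrier in electronic energy with zero-point energy above the separated molecules at ωB97M-V/def2-TZVP//B3LYP-D3(BJ)/def2-SVP in the gas phase. Enthalpy comes next, with a 25.2 kcal/mol barrier in enthalpy above the separated molecules at ωB97M-V/def2-TZVP//B3LYP-D3(BJ)/def2-SVP in the gas phase. Free energy brings a 39.2 kcal/mol barrier in free energy (harmonic, 1 atm) above the separated molecules at ωB97M-V/def2-TZVP//B3LYP-D3(BJ)/def2-SVP in the gas phase. The low modes, treated after Grimme, give a 40.0 kcal/mol barrier in free energy (low modes after Grimme, 1 atm) above the separated molecules at ωB97M-V/def2-TZVP//B3LYP-D3(BJ)/def2-SVP in the gas phase. For the second standard state the calculation has a 37.3 kcal/mol barrier in free energy (harmonic, 1 M) above the separated molecules at ωB97M-V/def2-TZVP//B3LYP-D3(BJ)/def2-SVP in the gas phase and a 38.1 kcal/mol barrier in free energy (low modes after Grimme, 1 M) above the separated molecules at ωB97M-V/def2-TZVP//B3LYP-D3(BJ)/def2-SVP in the gas phase.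

From where does the count start? The two partners can also be taken as a complex, and this zero gives a 33.4 kcal/mol barrier in electronic energy above the complex of the two partners at ωB97M-V/def2-TZVP//B3LYP-D3(BJ)/def2-SVP in the gas phase. In free energy with the low modes after Grimme, the same zero gives a 30.8 kcal/mol barrier in free energy (low modes after Grimme, 1 atm) above the complex of the two partners at ωB97M-V/def2-TZVP//B3LYP-D3(BJ)/def2-SVP in the gas phase. Counted from the complex of the two partners the barrier in electronic energy at B3LYP-D3(BJ)/def2-SVP in the gas phase is 8.3 kcal/mol higher than counted from the separated molecules. Keep basis-set superposition in mind: with a double-zeta basis, partners that sit close use each other's basis functions, so the complex and the saddle point both come out a few kcal/mol too low relative to the separated molecules.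

Where does the step lead? The step has a reaction energy that comes to -3.0 kcal/mol in electronic energy between the separate, relaxed molecules of the two sides at ωB97M-V/def2-TZVP//B3LYP-D3(BJ)/def2-SVP in the gas phase. It also has a reaction energy that comes to -2.2 kcal/mol in electronic energy between the minima at the two ends of the path at ωB97M-V/def2-TZVP//B3LYP-D3(BJ)/def2-SVP in the gas phase. The geometry level shows a reaction energy that comes to -1.3 kcal/mol in electronic energy between the minima at the two ends of the path at B3LYP-D3(BJ)/def2-SVP in the gas phase. The blind forecast of -4.0 kcal/mol for the reaction energy in electronic energy between the separate, relaxed molecules of the two sides at ωB97M-V/def2-TZVP//B3LYP-D3(BJ)/def2-SVP in the gas phase proved 1.0 kcal/mol too low, which counts as a hit.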